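Rings first: a saturated carbon ring sits in the middle, and a chlorophenol ring hangs at each end, joined to it by a methylene-imine tether. Here it is: `[C@@H:4]1([CH2:2][CH2:6][CH2:1][C@@H:5]([CH2:7]/N=C/c2c(O)ccc(Cl)c2)[CH2:8]1)[CH2:3]/N=C/c1cc(ccc1O)Cl` Reading the labels, C3 hangs on C4 and C7 on C5, with C8 bridging those ring carbons. The moving part, C5-C1-C6-C2-C4-C8, is the whole central ring, and the tethers sit outside it. What happens here is a cyclohexane ring leaving its chair. The chair is the one in which C7 on C5 is equatorial and C3 on C4 is equatorial. Geometries and energies were obtained with a neural network potential named OrbMol v2.

The forecaster started from the comfortable arms of the chair, saw no crowded group whose release could pay for leaving it, and took the start to be a deep minimum moving much like bare cyclohexane. To escape, the ring had to climb to a crest where ring atoms came toward a common plane and bonds eclipsed, and the forecaster judged the cheapest route to run through the unsubstituted side around C1, C6 and C2, leaving the arms on C5 and C4 little disturbed. Each branch point was thought to add only a trifle of torsional cost, which put the barrier just above the parent value. The twist-boat end was pictured as keeping some eclipsing and a flagpole-like contact across the ring, while a well-chosen twist gave both arms roomy positions and avoided trouble across C8. The imine and hydroxy-chlorophenyl units were treated as distant passengers on flexible tethers, each holding its internal hydrogen bond from hydroxyl to imine nitrogen whatever the ring did. At most, the forecaster allowed them a small dispersion gain as the arms drew together in the twist-boat.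

Now the calculation. The potential imitates ωB97M-V in def2-TZVPD. From the chair the ring goes over to a boat-like form. In the chair the total pucker of the ring is 0.56 Å, at the top 0.57 Å, in the boat-like form 0.71 Å. The measure is gas-phase electronic energy, from the starting minimum, except where stated. The calculation finds a barrier of 6.6 kcal/mol in electronic energy. A single starting conformer lies behind the barrier. My notes then put down 7.4 kcal/mol as the free energy of activation at 298 K (Grimme's treatment of low modes), along with 3.1 kcal/mol in electronic energy for the reverse step. The step ends 3.5 kcal/mol above its start in electronic energy. In free energy at 298 K, the end minus the start is 4.0 kcal/mol. The step ends short of the inverted chair, which was left out. Verdict time: the forecast of 10.8 kcal/mol for the barrier in electronic energy ended up 4.2 kcal/mol too high. For end minus start in electronic energy the guess was 5.7 kcal/mol, 2.2 kcal/mol too high.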